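`c1ccc([C:5]([S:7][CH2:2][CH:6]=[CH2:1])=[CH2:8])cc1`

Student: If a paper quotes a barrier for this rearrangement, how does that number differ between levels of theory?

The bonds change within six atoms: C1, C6, C2, S7, C5 and C8. In the reactant `c1ccc([C:5]([S:7][CH2:2][CH:6]=[CH2:1])=[CH2:8])cc1` they make an open chain. The allyl group C2, C6, C1 hangs on S7 through its methylene end C2. S7 is bonded to C5, the carbon that also carries the phenyl ring and the terminal methylene C8. The two ends of the chain, C1 and C8, are both terminal alkene carbons, and they are unbonded in the reactant.

To reach the product `c1ccc([C:5](=[S:7])[CH2:8][CH2:1][CH:6]=[CH2:2])cc1`, C8-C1 forms and S7-C2 breaks. Around these two events the double bonds change places. C5-S7 rises to a double bond, and C2-C6 rises to a double bond. C8-C5 drops to a single bond, and C6-C1 drops to a single bond. The sulfur ends as a thiocarbonyl next to the phenyl ring, and the allyl group is now attached through carbon. At the saddle point the reacting atoms form a ring of six atoms, and its shape is a chair.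

The saddle point and the minima on both sides were optimised at B3LYP-D3(BJ)/def2-SVP, and every other level takes those structures over as they stand. One convention comes before any value: energies are given in electronic energy at B3LYP-D3(BJ)/def2-SVP in the gas phase, unless something else is named, and a barrier is counted from the reactant at its lowest located minimum.

How high is the barrier at each level? What energy separates reactant and product? By how much does each of the other levels shift the barrier?

The barriers come first: keeping the structures of the saddle point and of the minima on both sides as B3LYP-D3(BJ)/def2-SVP gave them, the barrier in electronic energy above the reactant at its lowest located minimum in the gas phase is 19.1 kcal/mol at B3LYP-D3(BJ)/def2-SVP, 19.5 kcal/mol at B3LYP/6-31G(d), 20.1 kcal/mol at B3LYP/def2-SVP, 20.9 kcal/mol at B3LYP-D3(BJ)/def2-TZVP and 24.5 kcal/mol at ωB97X-D/def2-SVP.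

Now the reaction energies, beginning with the level of the geometries, where the step has a reaction energy of -5.2 kcal/mol in electronic energy between the separate, relaxed molecules of the two sides at B3LYP-D3(BJ)/def2-SVP in the gas phase. With the second basis set the same step shows a reaction energy of -2.4 kcal/mol in electronic energy between the separate, relaxed molecules of the two sides at B3LYP-D3(BJ)/def2-TZVP//B3LYP-D3(BJ)/def2-SVP in the gas phase. Next stands a reaction energy of -6.3 kcal/mol in electronic energy between the separate, relaxed molecules of the two sides at B3LYP/def2-SVP//B3LYP-D3(BJ)/def2-SVP in the gas phase. Then comes a reaction energy of -6.8 kcal/mol in electronic energy between the separate, relaxed molecules of the two sides at B3LYP/6-31G(d)//B3LYP-D3(BJ)/def2-SVP in the gas phase. The remaining level yields a reaction energy of -6.0 kcal/mol in electronic energy between the separate, relaxed molecules of the two sides at ωB97X-D/def2-SVP//B3LYP-D3(BJ)/def2-SVP in the gas phase.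

Finally the shifts of the barrier against the level of the geometries, in that order of levels. For the change of basis set, going from B3LYP-D3(BJ)/def2-SVP to B3LYP-D3(BJ)/def2-TZVP//B3LYP-D3(BJ)/def2-SVP, in electronic energy in the gas phase, raises the barrier, counted from the reactant at its lowest located minimum, by 1.7 kcal/mol. As for the dispersion term, at B3LYP-D3(BJ)/def2-SVP, in electronic energy, the D3(BJ) dispersion term moves the barrier, counted from the reactant at its lowest located minimum, by 1.0 kcal/mol, which counts as about the same. Turning to the next level, going from B3LYP-D3(BJ)/def2-SVP to B3LYP/6-31G(d)//B3LYP-D3(BJ)/def2-SVP, in electronic energy in the gas phase, moves the barrier, counted from the reactant at its lowest located minimum, by 0.3 kcal/mol, which counts as about the same. And for the remaining level, going from B3LYP-D3(BJ)/def2-SVP to ωB97X-D/def2-SVP//B3LYP-D3(BJ)/def2-SVP, in electronic energy in the gas phase, raises the barrier, counted from the reactant at its lowest located minimum, by 5.4 kcal/mol.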